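The forecaster thought at once of a hydrogen handed between two carbons while the molecule falls into two. The reactant is `N[C:2](=O)[O:6][CH:8]=O`. In it O6 bridges C2, which bears the amino group, and C8, which bears H8. The products are `N[CH:2]=O` and `O=[C:8]=[O:6]`. Between these pictures C2-H8 forms, C8-H8 breaks and C2-O6 breaks, and O6 remains on C8. At the saddle point the reacting atoms C2, O6, C8 and H8 form a ring of four atoms.

How high would the barrier be? The forecaster reasoned that a hydrogen bridging two carbons at a sharp angle is costly, and that both carbonyl groups would be forced out of their planar arrangements. It reasoned that the release of a very stable product would supply driving force and should hold the cost under the strength of the bonds broken. The forecaster argued that the amino group donates into C2, that this would make C2 a poorer acceptor for the hydrogen, and that it would also strengthen C2-O6, though this last premise is probably mistaken, since such donation competes with that from O6 and tends to weaken the bond. The carbonyl oxygen on C8 was expected to help by stabilising the developing triatomic product.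

What would the saddle point look like? The forecaster expected C2-O6 to be stretched a good deal, since it thought this bond must be largely broken for the hydrogen transfer to be completed. The forecaster expected a moderate stretch for C8-H8. It judged breaking and forming both to be partway along, so the transition state was expected to be central.

The RGD1 data set gives the saddle point and the energies: electronic energies at B3LYP-D3/TZVP in the gas phase, each side as the set optimised it, each molecule on its own. Ours, on the set's geometries, are the bond orders (Wiberg, IAO basis) and the IAO charges, at B3LYP-D3(BJ)/def2-SVP. The set assigned the saddle point to this reaction with a trained classifier, and it reports no path followed from it at a DFT level.

Where does the hydrogen sit in the four-membered ring? The optimised saddle point has C8-H8 measuring 1.27 Å at the transition state and C2-H8 measuring 1.58 Å. On the breaking carbon-hydrogen bond, the forecast of 1.35 Å for C8-H8 is 0.08 Å longer than the calculated value and counts as a hit. In bond orders the same two contacts show a C8-H8 bond order of 0.56 and a C2-H8 bond order of 0.25.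

What of the bridge to oxygen? The calculation finds C2-O6 measuring 2.05 Å. The forecast of 1.85 Å for C2-O6 is 0.20 Å shorter than the calculated value. That distance goes with a C2-O6 bond order of 0.24, and the neighbouring bond within the departing fragment shows a C8-O6 bond order of 1.44.

How far has each bond come? Taking each as a share of its whole change, C2-O6 stands at 75% of its change in bond order, while C8-H8 stands at 37% of its change in bond order and C2-H8 stands at 28% of its change in bond order. Set against the breaking bond to hydrogen, at the transition state, C8-H8 is less advanced than C2-O6. Over the set of them, the three forming and breaking bonds have made 46% of their change in bond order on average at the transition state. As to the position of the saddle point, the blind forecast that the transition state would be central holds: the transition state is central.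

How do the two sides compare in energy? The step comes with a reaction energy of -14.1 kcal/mol. For the way back the data set has a reverse barrier above the separate products that comes to 70.5 kcal/mol.

What does the forward step cost? The computed answer is a barrier above the reactant that comes to 56.4 kcal/mol. Here the blind forecast of 38.0 kcal/mol for the barrier lies 18.4 kcal/mol under the calculated value.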